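At the reactant end of the path, before any bond has started to change, there is one neutral molecule, and the whole step is written `CN(C)C(=O)[CH2:5][CH2:2][S@@:7](C)=[O:6]>>CN(C)C(=O)[CH:5]=[CH2:2].C[S:7][OH:6]`. The step drawn here, read from left to right, is a sulfoxide syn elimination. The reactant, `CN(C)C(=O)[CH2:5][CH2:2][S@@:7](C)=[O:6]`, is a chain of two carbons set between two functional groups. At one end of the chain stands a carbonyl carbon, which carries the dimethylamide nitrogen with its two methyl groups. At the other end stands the sulfinyl sulfur S7, which carries a methyl group and the oxygen O6; this sulfur is the stereocentre of the molecule. C5 is the chain carbon joined to the carbonyl carbon, and it bears H5 and one further hydrogen. C2 is a methylene carbon, joined to C5 and to S7, and it bears hydrogens alone besides these two neighbours.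

The reacting atoms can be read along the connections of the reactant: H5 sits on C5, C5 on C2, C2 on S7 and O6 on S7. Comparing the two sides of the reaction places H5 on C5 at the left and on O6 at the right, so H5-O6 forms and H5-C5 breaks. C2 is joined to S7 at the left and to no sulfur at the right, so C2-S7 breaks. C5-C2 rises to a double bond, and S7-O6 drops to a single bond. That makes one bond formed, two bonds broken and two bonds changed in order, and the one molecule becomes two.

The carbon product, `CN(C)C(=O)[CH:5]=[CH2:2]`, is the dimethylamide of acrylic acid. Its C5 still carries the carbonyl carbon, and its C2 is now a methylene end. The sulfur product, `C[S:7][OH:6]`, is methanesulfenic acid: the methyl group stays on S7, O6 stays attached to S7, and the former H5 now sits on O6. The dimethylamide group takes part in none of the listed bond changes and stays on C5 from one end of the path to the other. At the saddle point between these two ends, the amide carbonyl group is s-cis to the forming C5-C2 double bond.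

A bond's progress is the share made of its change in Wiberg bond order from end to end of the path; the energies, electronic, in the gas phase, at B3LYP-D3(BJ)/def2-SVP, count from the minimum at the reactant end of the path. The step has a barrier of 18.0 kcal/mol and a reaction energy of +4.5 kcal/mol. The saddle point in numbers: H5-O6 1.20 Å (bond order 0.48), H5-C5 1.44 Å (bond order 0.39) and C2-S7 2.19 Å (bond order 0.58). The 65 steps of its class, computed alike, have a median of 50% for how far the three forming and breaking bonds have come at the saddle point, and eight of ten lie between 49% and 52%; here it is 49% on the mean: this step lies at the lower edge of that span, within a point of its end. Of these steps the half with a reaction energy of +1.2 kcal/mol or under has its saddle points at a median of 50%, the other half at 51%: within a point of each other: in this class the two halves do not part; this step is of the half with the higher reaction energies. Over 154 classes computed alike the classes' saddle points lie at a median of 26% in the most downhill third of the classes, by their median reaction energies (-108.0 kcal/mol to -35.0 kcal/mol), of 39% in the middle third and of 51% in the third at the uphill end (-10.0 kcal/mol to +38.3 kcal/mol); this step's class, at +1.2 kcal/mol, stands in the last third; for related steps textbooks know this direction, the more downhill the earlier the saddle point, as the Hammond postulate. In this step's class the bonds have come within 2 points of the class's median in eight of ten or more of the steps: so much to allow for on a next step of the class. The def2-SVP basis is too small for the bonds of oxidised sulfur. With the geometries unchanged, a better level, ωB97M-V/def2-TZVP, gives this step a barrier of 27.4 kcal/mol and a reaction energy of +14.4 kcal/mol. At ωB97M-V/def2-TZVP the median reaction energy for this step's class would be about +10 kcal/mol in place of +1.2 kcal/mol.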